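`CC1(C2OCCO2)CC[C:6](=[O+:3][O-:9])CC1`

Notes on this one: C6 carries a methylene group on each side and a double bond to O3; O3 holds the formal positive charge and is bonded to O9, which holds the formal negative charge. The step as drawn: `CC1(C2OCCO2)CC[C:6](=[O+:3][O-:9])CC1>>CC1(C2OCCO2)CC[C:6]2(CC1)[O:3][O:9]2`. The step drawn here, read from left to right, is a closure of a carbonyl oxide to a dioxirane. The carbocycle of the reactant has six members. Across that ring from C6 stands a quaternary carbon bearing a methyl group and a five-membered cyclic acetal, attached through the acetal carbon between the two acetal oxygens. Those two oxygens are linked by a two-carbon bridge. Neither methylene neighbour of C6 carries a substituent. The new bond is C6-O9, which joins the terminal oxygen O9 to C6, and C6-O3 drops to a single bond. New in the product is a three-membered ring of one carbon and two oxygens, spiro to the carbocycle. C6 now bears O3, O9 and its two methylene neighbours, and the formal charges on O3 and O9 are gone. On geometries from B3LYP-D3(BJ)/def2-SVP throughout: electronic energies in the gas phase, with barriers from the reactant at its lowest located minimum. This step's barrier is 22.3 kcal/mol at B3LYP/def2-SVP and 22.2 kcal/mol at B3LYP-D3(BJ)/def2-SVP: it moves by -0.1 kcal/mol. The moves of 32 steps computed alike in its class have the median 0.0 kcal/mol; between -0.9 kcal/mol and +0.3 kcal/mol fall eight of ten moves: this step lies inside that span. The class's median move, 0.0 kcal/mol, is slight, and the allowance is what counts; what carries over to a next step computed alike is the barrier at B3LYP/def2-SVP plus the class's median, with an allowance of 0.9 kcal/mol, as an estimate of the barrier at B3LYP-D3(BJ)/def2-SVP: no fewer than eight of ten counted steps lay within the allowance. The bare distance between this step's two barriers is 0.1 kcal/mol; the sum comes to 22.3 kcal/mol with the median, 0.1 kcal/mol away: within the allowance. This step is itself among the 32 steps counted.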